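`CC(C)[C:3]#[N+:7][O-:6].C[C:1](Br)=[CH2:9]`

Two bonds have to be made: C3-C1 forms and O6-C9 forms. The partners are `CC(C)[C:3]#[N+:7][O-:6]` and `C[C:1](Br)=[CH2:9]`, and what comes out is `CC(C)[C:3]1=[N:7][O:6][CH2:9][C@@:1]1(C)Br`.

What do the drawn structures say about the other bonds? C3 and N7 are drawn with a triple bond in the reactant and with a double bond in the product. C1 and C9 are drawn with a double bond in the alkene, and C1-C9 drops to a single bond. C1 keeps its methyl group and its bromine atom and takes C3 as a further neighbour. C9 is the methylene end, and it takes O6. The product holds a ring of five atoms: C3, N7, O6, C9 and C1.

What shape does the saddle point have? There the reacting atoms form a ring of five atoms, the same five labels that close the two new bonds.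

How high is the climb to that point, and from where is it counted? For every energy below, barriers are counted from the separated molecules; unless something else is named they are given in electronic energy, in the gas phase, at B3LYP-D3(BJ)/def2-SVP. The saddle point and the minima on both sides were optimised there, and every other level named below is a single point on those geometries.

What does the geometry's own level give? The optimised structures lead to a barrier of 11.3 kcal/mol in electronic energy above the separated molecules at B3LYP-D3(BJ)/def2-SVP in the gas phase. For the whole step this same treatment yields a reaction energy of -42.5 kcal/mol in electronic energy between the separate, relaxed molecules of the two sides at B3LYP-D3(BJ)/def2-SVP in the gas phase.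

What happens to the number when only the basis set is exchanged? The answer is a barrier of 14.5 kcal/mol in electronic energy above the separated molecules at B3LYP-D3(BJ)/def2-TZVP//B3LYP-D3(BJ)/def2-SVP in the gas phase. In terms of the shift, set against B3LYP-D3(BJ)/def2-SVP, B3LYP-D3(BJ)/def2-TZVP//B3LYP-D3(BJ)/def2-SVP raises the barrier, counted from the separated molecules, by 3.3 kcal/mol, both in electronic energy in the gas phase.

What does the second functional give with the first basis set? On the same geometries the result is a barrier of 15.4 kcal/mol in electronic energy above the separated molecules at ωB97X-D/def2-SVP//B3LYP-D3(BJ)/def2-SVP in the gas phase. Here, set against B3LYP-D3(BJ)/def2-SVP, ωB97X-D/def2-SVP//B3LYP-D3(BJ)/def2-SVP raises the barrier, counted from the separated molecules, by 4.1 kcal/mol, both in electronic energy in the gas phase.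

What remains is the level where both are exchanged. The calculation finds a barrier of 18.7 kcal/mol in electronic energy above the separated molecules at ωB97X-D/def2-TZVP//B3LYP-D3(BJ)/def2-SVP in the gas phase. As for the shift, set against B3LYP-D3(BJ)/def2-SVP, ωB97X-D/def2-TZVP//B3LYP-D3(BJ)/def2-SVP raises the barrier, counted from the separated molecules, by 7.5 kcal/mol, both in electronic energy in the gas phase.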